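`C[N-:9][N+:4]#[C:3]C1CC1.c1csc([CH:7]=[O:6])c1`

Only the group on C3 differs: cyclopropyl in `C[N-:9][N+:4]#[C:3]C1CC1`, 3-chlorophenyl in `C[N-:9][N+:4]#[C:3]c1cccc(Cl)c1`. Everything else stays put, including the partner, the aldehyde `c1csc([CH:7]=[O:6])c1`. Written out for the cyclopropyl member, the reaction is `C[N-:9][N+:4]#[C:3]C1CC1.c1csc([CH:7]=[O:6])c1>>C[N:9]1[N:4]=[C:3](C2CC2)[O:6][C@@H:7]1c1cccs1`.

Reading the drawing: C3 is triple-bonded to N4, N4 carries the formal plus, and N9, with its methyl group, carries the formal minus. On the aldehyde, C7 is double-bonded to O6 and attached to the thiophene ring. Two bonds form, C3-O6 and N9-C7. The new ring has five atoms: C3, O6, C7, N9 and N4. In the product, O6-C7 drops to a single bond, and C3 and N4 are joined by a double bond.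

The varied group therefore sits directly on an atom that gains a bond. N9, the other nitrogen in the story, is separated from C3 by N4.

Questions for later me: what does swapping the group do to the barrier? How far has C3-O6 come at the transition state in each member, and how far has N9-C7? What charge sits on the atoms making the new bonds? Where does the step end?

Barrier now. The level is ωB97M-V/def2-TZVP//B3LYP-D3(BJ)/def2-SVP in the gas phase, the energies are given in electronic energy and a barrier is counted from the separated molecules, unless something else is named. In the calculation, going from the 3-chlorophenyl member to the cyclopropyl member lowers the barrier in electronic energy above the separated molecules at ωB97M-V/def2-TZVP//B3LYP-D3(BJ)/def2-SVP in the gas phase by 1.9 kcal/mol, from 4.2 kcal/mol to 2.3 kcal/mol.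

Next, the two transition states side by side. Bond orders are Wiberg bond orders in the IAO basis and charges are IAO charges, at B3LYP-D3(BJ)/def2-SVP. Position on the path: the transition state is early in both members.

The changed group stands on C3. The bond to ask about is C3-O6, then N9-C7 at the other end of the ring, then the charges on C3, N9 and C7. The two members are about the same in the share of its change in bond order that C3-O6 has made, the share of its change in bond order that N9-C7 has made, the charge on C3, the charge on N9 and the charge on C7, all at the transition state.

That leaves O6, the oxygen taking on the bond to C3. In the optimised structures, the charge on O6 at the transition state of the cyclopropyl member, -0.49 e, is more negative than that at the transition state of the 3-chlorophenyl member, -0.46 e.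

The step ends in `CN1N=C(C2CC2)O[C@@H]1c1cccs1` for the cyclopropyl member and in `CN1N=C(c2cccc(Cl)c2)O[C@H]1c1cccs1` for the 3-chlorophenyl member. As computed, the reaction energy in electronic energy between the separate, relaxed molecules of the two sides at ωB97M-V/def2-TZVP//B3LYP-D3(BJ)/def2-SVP in the gas phase for the 3-chlorophenyl member, -58.2 kcal/mol, and that for the cyclopropyl member, -57.7 kcal/mol, are about the same.

And the barriers from the method that supplied the geometries?

The barrier in electronic energy above the separated molecules at B3LYP-D3(BJ)/def2-SVP in the gas phase for the 3-chlorophenyl member, 0.6 kcal/mol, and that for the cyclopropyl member, 0.1 kcal/mol, are about the same.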